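`CCC(=O)c1cccc[c:1]1[O:7]/[C:3](C)=[N:9]/C>>CCC(=O)c1cccc[c:1]1[N:9](C)[C:3](C)=[O:7]`

`C/[N:9]=[C:3](\C)[O:7][c:1]1ccccc1Cl>>C[N:9]([C:3](C)=[O:7])[c:1]1ccccc1Cl`

The two reactions drawn here belong to one class: read from left to right, each is a Chapman rearrangement.

The single change between the two structures is one substituent on the benzene ring: a propanoyl group in the propanoyl member, a chlorine atom in the chloro member. That substituent stands on the ring carbon next to C1, the ring atom that gains and loses a bond, and it is attached to none of O7, C3 or N9. In the propanoyl member the ring bond runs to the carbonyl carbon of the propanoyl group; in the chloro member it runs to the chlorine atom itself. The remainder of the two reactants is identical. Each is an imidate: C1 carries O7, O7 is joined to C3, C3 bears a methyl group and a double bond to N9, and N9 bears a second methyl group. In both reactions a new bond C1-N9 forms and C1-O7 breaks, while O7-C3 rises to a double bond and C3-N9 drops to a single bond. Both products are tertiary amides: N9 now bears its methyl group, C3 and the ring carbon C1, and C3 holds its methyl group and the carbonyl oxygen O7. The propanoyl group and the chlorine atom stand on the same ring carbon in the products as in the reactants.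

The numbers compared are electronic energies at B3LYP-D3(BJ)/def2-SVP; the two barriers have the same kind of zero: the reactant at its lowest located minimum; a gap is called only where it is larger than 1.0 kcal/mol; the geometries come from the gas phase for both media.

The barriers in the gas phase are 33.7 kcal/mol for the propanoyl member and 38.9 kcal/mol for the chloro member; the propanoyl member's is the lower by 5.2 kcal/mol.

In a conductor-like polarizable continuum model of toluene the barrier is 33.4 kcal/mol for the propanoyl member and 37.7 kcal/mol for the chloro member, a gap of 4.3 kcal/mol with the propanoyl member as the lower.

Set against the gas phase, the conductor-like model of toluene moves the propanoyl member's barrier by -0.3 kcal/mol and the chloro member's by -1.2 kcal/mol; taken as the chloro member's barrier less the propanoyl member's, the gap is +5.2 kcal/mol in the gas phase and +4.3 kcal/mol in the conductor-like model of toluene, a move of 0.9 kcal/mol.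

Taking the counted pairs of the class together, 178 pairs of 132 reactions, the sizes of the moves have these medians: 1.1 kcal/mol for a barrier, 0.4 kcal/mol for a gap; for eight of ten gaps the move is 0.8 kcal/mol or less; the order that is called in the gas phase, in 99 pairs, stands in the conductor-like model of toluene in 85, is turned round in none and is too close to call in 14; this pair is one of those counted.

When a further pair of the class is taken up, the gap in the gas phase stands for the gap in the conductor-like model of toluene, give or take 0.8 kcal/mol in eight cases of ten; against a gap's 0.4 kcal/mol, a barrier's own median move is 1.1 kcal/mol: twice as much or more; what is counted is what the change of medium does to a pair's gap, not the error of the continuum model.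

This pair's gap moves by 0.9 kcal/mol, beyond the allowance of 0.8 kcal/mol; the order of the two holds, with the propanoyl member the lower in the gas phase as in the conductor-like model of toluene.

How often such an estimate holds was counted on some computed cases of the class; for further cases it may hold less often.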